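The structures as drawn are `Fc1cc(F)cc(/[CH:4]=[CH:6]\[CH2:9][SiH3:2])c1>>Fc1cc(F)cc([C@@H:4]([CH:6]=[CH2:9])[SiH3:2])c1`. As drawn, from left to right, this step is a 1,3-silyl shift of an allylsilane.

The reactant holds a chain of three carbon atoms, C4, C6 and C9, with an aromatic ring at one end and silicon at the other. C4 is an alkene carbon: it bears one hydrogen and a phenyl ring with two fluorine atoms, each meta to the position that carries C4. C6, the middle carbon of the chain, bears one hydrogen and is joined to C4 by the double bond. That double bond is drawn cis, with the aromatic ring and C9 on the same side. C9 is a methylene carbon, singly bonded to C6 and to Si2. Si2 bears three hydrogens, and C9 is its one carbon neighbour. Neither fluorine atom stands on a reacting atom, and the aromatic ring keeps all its bonds from left to right.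

Four atoms take part in the bond changes: Si2, C4, C6 and C9. Si2-C4 forms and Si2-C9 breaks. C9-C6 rises to a double bond, and C6-C4 drops to a single bond. The silyl group keeps its three hydrogens and changes its carbon partner, from one end of the chain to the other.

What is new in the product is a stereocentre at C4, drawn with one configuration, which bears hydrogen, the aromatic ring, the silyl group and C6, and a terminal alkene between C6 and C9, with C9 now a methylene end.

On geometries from B3LYP-D3(BJ)/def2-SVP throughout: electronic energies in the gas phase, with barriers from the reactant at its lowest located minimum. 48.0 kcal/mol at B3LYP-D3(BJ)/def2-SVP, 46.5 kcal/mol at B3LYP-D3(BJ)/def2-TZVP: this step's barrier moves by -1.5 kcal/mol between the two. Over 138 steps of the class, computed alike, that change has a median of -1.3 kcal/mol; its middle eight tenths run from -1.6 kcal/mol to -0.9 kcal/mol: this step lies inside that span. In eight of ten or more of these steps the class's median, added to the barrier at B3LYP-D3(BJ)/def2-SVP, gave the barrier at B3LYP-D3(BJ)/def2-TZVP to within 0.4 kcal/mol: on a next step of the class computed alike allow for that much. On this step itself 48.0 kcal/mol with the median added gives 46.7 kcal/mol, 0.2 kcal/mol from the 46.5 kcal/mol at B3LYP-D3(BJ)/def2-TZVP: within that allowance; taken as it is, the barrier at B3LYP-D3(BJ)/def2-SVP misses that at B3LYP-D3(BJ)/def2-TZVP by 1.5 kcal/mol; this step is itself among the 138 steps counted.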